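`C[C:6](=O)/[C:1](C)=[CH:2]\[CH:8]=[O:5]`

Four bonds have to change hands in this fragmentation. C6-H8 forms, while C8-H8 breaks, C6-C1 breaks and C8-C2 breaks. The starting material is `C[C:6](=O)/[C:1](C)=[CH:2]\[CH:8]=[O:5]`, a single molecule in which the acetyl carbon C6 and the formyl carbon C8 stand at the two ends of the C1-C2 double bond. H8 is the formyl hydrogen on C8, and it has to end on C6. Once C8 has given up both H8 and C2, what remains of the formyl group is `[C-:8]#[O+:5]`. C6, cut from C1 and now carrying H8, becomes `C[CH:6]=O`. The two carbons left in the middle, C1 with its methyl group and C2 with its hydrogen, are released as `[CH:2]#[C:1]C`. At the saddle point the reacting atoms form a ring of five atoms, namely C6, C1, C2, C8 and H8.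

The structures say what must happen; they say nothing about the cost. How high is the barrier for a step that takes one molecule apart into three? And by how much does that number move when the same structures are evaluated at another level? For the convention of what comes next, the level is B3LYP-D3(BJ)/def2-SVP in the gas phase and the energies are given in electronic energy, unless something else is named; a barrier is counted from the minimum at the reactant end of the path. The other two levels enter as single points on the structures found there.

The shifts are taken one level at a time. According to the calculation, in electronic energy in the gas phase, the change from B3LYP-D3(BJ)/def2-SVP to M06-2X/def2-TZVP//B3LYP-D3(BJ)/def2-SVP raises the barrier, counted from the minimum at the reactant end of the path, by 1.8 kcal/mol. For the third level the calculation gives that in electronic energy in the gas phase, the change from B3LYP-D3(BJ)/def2-SVP to ωB97M-V/def2-TZVP//B3LYP-D3(BJ)/def2-SVP raises the barrier, counted from the minimum at the reactant end of the path, by 3.8 kcal/mol.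

With the shifts stated, the barriers themselves can be set side by side in the same order of levels: keeping the structures of the saddle point and of the minima on both sides as B3LYP-D3(BJ)/def2-SVP gave them, the barrier in electronic energy above the minimum at the reactant end of the path in the gas phase is 85.1 kcal/mol at B3LYP-D3(BJ)/def2-SVP, 86.9 kcal/mol at M06-2X/def2-TZVP and 88.9 kcal/mol at ωB97M-V/def2-TZVP.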